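Let us begin with what the forecaster has in front of it: the two structures, the bonds that change, and the question of how the step runs. It has no number from the calculation, so it sees no energy, no distance and no bond order. We put the step on the board as `[F:7][C:1][F:6].CC(C)(C1CCC1)[C:2]#[CH:5]>>CC(C)(C1CCC1)[C:2]1=[CH:5][C@@:1]1([F:7])[F:6]`. The step drawn here, read from left to right, is an addition of a singlet carbene to an alkyne (a cyclopropene forms). Partner A is `[F:7][C:1][F:6]`, which bears C1, F6 and F7, and partner B is `[CH:5]#[C:2]C(C)(C)C1CCC1`, which bears C2 and C5.

Let us read partner B off the drawing. C5 is the bare terminal carbon with its one hydrogen. C2 carries a quaternary carbon, and that carbon bears two methyl groups and a cyclobutyl ring. The bonds that form are C1-C5 and C1-C2. The product has a three-membered ring, and one corner of that ring bears both fluorine atoms.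

What can be reasoned from the drawing alone? The forecaster reasoned that the carbene carbon has a filled lone pair and an empty p orbital. It thought the two fluorine atoms would feed that empty orbital and make the carbene a stabilized, selective electrophile. An alkyne should also be a poorer donor toward it than an alkene would be. The forecaster concluded that the addition should have a real barrier. The forecaster pictured C1 sliding in sideways, with the two bonds forming out of step. The forecaster expected C5 to bond first because C5 would be the open end. Shifting density from C5 toward C1 should also leave positive character on C2, where the tertiary alkyl group should stabilize it. The forecaster expected C1-C5 to be clearly the shorter contact at the transition state, and it expected C1-C2 to stay the longer one. The forecaster reasoned that such a barrier and a strongly exothermic step would make the transition state early.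

Now we turn to the calculation. The saddle point is a genuine one, with a single imaginary frequency of 375i cm-1. Along the path the bonds change in one stage.

We take the contact to the terminal carbon and read C1-C5 at 2.47 Å at the transition state in the optimised structure. The forecast of 2.15 Å for C1-C5 came out 0.32 Å too short. Across the alkyne, at the carbon with the alkyl group, the structure has C1-C2 at 1.94 Å. The forecast of 2.55 Å for C1-C2 came out 0.61 Å too long. We can write the pair side by side on the board: C1-C5 at the transition state, 2.47 Å, is longer than C1-C2, 1.94 Å. For scale, we add C1-C5 at 1.45 Å at the product end of the path and C1-C2 at 1.45 Å. Then there is the motion across the saddle point itself. Of the stretching of the two forming bonds in the imaginary mode, C1-C2 makes up 76%.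

How far have the bonds come? For this question and the next, the charges are IAO charges and the bond orders are of Wiberg's kind, in the IAO basis. The forming bonds stand at C1-C5 with a bond order of 0.36 at the transition state and C1-C2 with a bond order of 0.42. The bonds already present in the partners stand at C5-C2 with a bond order of 2.45, F7-C1 with a bond order of 1.05 and C1-F6 with a bond order of 1.05. Bond by bond, C1-C5 has covered 34% of the way to its product bond order, and C1-C2 has covered 42% of the way to its product bond order. The two forming bonds have made 38% of their change in bond order on average. The calculation also assigns a synchronicity of 0.90 at the transition state. The blind forecast that the transition state would be early holds: the transition state is early.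

Which way has electron density moved by this point? In the calculation, partner A has taken up 0.12 e of charge at the transition state, and partner B has given up 0.12 e of charge at the transition state.

That leaves the orbitals and the energies, so we fix the convention on the board: barriers are counted from the separated molecules; unless something else is named they are given in electronic energy, in the gas phase, at B3LYP-D3(BJ)/def2-SVP. On the frontier orbitals of the two partners, the gap from the HOMO of partner A to the LUMO of partner B, 9.5 eV, is larger than the gap from the HOMO of partner B to the LUMO of partner A, 4.9 eV. Next comes the price of bringing each partner into its saddle-point shape: the electronic distortion energy of partner A at B3LYP-D3(BJ)/def2-SVP in the gas phase, 0.7 kcal/mol, is smaller than that of partner B, 7.2 kcal/mol. Against that cost we write an electronic interaction energy of -2.5 kcal/mol between the two distorted partners at the transition state at B3LYP-D3(BJ)/def2-SVP in the gas phase. At the far end of the step stands a reaction energy of -58.7 kcal/mol in electronic energy between the separate, relaxed molecules of the two sides at B3LYP-D3(BJ)/def2-SVP in the gas phase. For the climb itself, the calculation arrives at a barrier of 5.5 kcal/mol in electronic energy above the separated molecules at B3LYP-D3(BJ)/def2-SVP in the gas phase. The blind forecast of 11.0 kcal/mol for the barrier in electronic energy above the separated molecules at B3LYP-D3(BJ)/def2-SVP in the gas phase came out 5.5 kcal/mol too high. For steps of this kind the more reliable ωB97M-V/def2-TZVP puts the reaction energy about 6 kcal/mol higher than B3LYP-D3(BJ)/def2-SVP does, which would make it about -53 kcal/mol for this step. ωB97M-V/def2-TZVP also gives this step a barrier of 12.3 kcal/mol.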